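How does this step run, and how high is its barrier: `C/[N:5]=[C:6](\C)[O:3][c:1]1cccc(-c2ncco2)c1>>C[N:5]([C:6](C)=[O:3])[c:1]1cccc(-c2ncco2)c1`?

Let us begin with what the drawing shows. C1 is a carbon of a benzene ring, and an oxazole ring sits on that benzene ring meta to C1. On the left, C1 is bound to O3, and O3 is bound to C6. C6 bears a methyl group and is double-bonded to N5, which carries a methyl group of its own. On the right, N5 holds C1, C6 and its methyl group, while C6 keeps its methyl group and is double-bonded to O3. So C1-N5 forms and C1-O3 breaks, C6-N5 drops to a single bond, and O3-C6 rises to a double bond. The step drawn here, read from left to right, is a Chapman rearrangement.

From these structures one would expect N5 to attack C1 as C1-O3 gives way, across a ring of C1, O3, C6 and N5. The forecaster reasoned that a meta oxazole ring would do little to ease negative charge at C1. It reasoned that N5 would be a modest nucleophile. Those points and the ring should make the barrier a hard one to cross. The forecaster judged its height from these points alone. The forecaster expected attack to lead, with C1-N5 forming and C1-O3 breaking only then. It reasoned that attack and departure would differ in character, and it expected a path in two stages through a single transition state. It judged that a downhill step with that ring should put the transition state in the middle of the path.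

Now to the calculation. Barriers are counted from the minimum at the reactant end of the path; unless something else is named they are given in electronic energy, in the gas phase, at B3LYP-D3(BJ)/def2-SVP. Also, by bond order is meant the Wiberg bond order in the IAO basis, by charge the IAO charge.

How high is the climb? The calculation finds a barrier in electronic energy above the minimum at the reactant end of the path at B3LYP-D3(BJ)/def2-SVP in the gas phase that comes to 40.4 kcal/mol. Beside it stands a barrier in electronic energy above the minimum at the reactant end of the path at ωB97M-V/def2-TZVP//B3LYP-D3(BJ)/def2-SVP in the gas phase that comes to 40.7 kcal/mol. The blind forecast of 40.0 kcal/mol for the barrier in electronic energy above the minimum at the reactant end of the path at B3LYP-D3(BJ)/def2-SVP in the gas phase lies 0.4 kcal/mol under the calculated value and counts as a hit.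

Where does the transition state lie? The transition state comes at 43% of the stretch of the path in which the bonds change. Look there at the two bonds C1-N5 and C1-O3: at 43% of the stretch of the path in which the bonds change the electronic energy at B3LYP-D3(BJ)/def2-SVP in the gas phase is 40.4 kcal/mol above the minimum at the reactant end of the path, with C1-N5 at 1.82 Å (bond order 0.52), C1-O3 at 1.70 Å (0.58). Regarding its place, the blind forecast that the transition state would be central holds: judged by how far the bond changes have come, the transition state is central.

Do C1-N5 and C1-O3 change together or one after the other? The forecast that C1-N5 would change before C1-O3 along the path stays open: the calculation does not settle it. C1-N5 is half changed at 43% of the stretch of the path in which the bonds change, and C1-O3 is half changed at 48% of that stretch.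

Turning to the shape of the path, the blind forecast that the path would run in two stages does not hold: the path has a single stage.

Look once again at C1-N5 and C1-O3: at 75% of the stretch of the path in which the bonds change the electronic energy at B3LYP-D3(BJ)/def2-SVP in the gas phase is 17.0 kcal/mol above the minimum at the reactant end of the path, with C1-N5 at 1.56 Å (bond order 0.89), C1-O3 at 2.05 Å (0.13). At 75% of that stretch the path is not yet at its end: the energy there lies 35.9 kcal/mol above the minimum at the product end of the path. The step as a whole comes with a -18.9 kcal/mol reaction energy in electronic energy between the minima at the two ends of the path at B3LYP-D3(BJ)/def2-SVP in the gas phase.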